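What comes apart in this ring, and what stands on each side of the step?

Start with the groups on the ring in the reaction as drawn, `CC(C)[C:1]1=[C:3](C)[CH2:2][O:8][C:4](=O)[CH2:5]1>>CC(C)[C:1]([C:3](C)=[CH2:2])=[CH2:5].O=[C:4]=[O:8]`: C1 carries an isopropyl group, C3 carries a methyl group, and these two carbons share the ring's double bond.

The step drawn here, read from left to right, is a retro-hetero-Diels-Alder loss of carbon dioxide from a 3,6-dihydro-2-pyranone to a diene.

The reactant, `C[C:3]1=[C:1](C(C)C)[CH2:5][C:4](=O)[O:8][CH2:2]1`, is a six-membered ring with one oxygen atom in it. Beside C1 stands C5, a methylene carbon, and beside C3 stands C2, also a methylene carbon. C2 carries the ring oxygen O8, and O8 is joined to C4, the carbonyl carbon. C4 is bonded to C5, which closes the ring.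

On the product side stand two molecules: the diene `[CH2:2]=[C:3](C)[C:1](=[CH2:5])C(C)C` and carbon dioxide, `O=[C:4]=[O:8]`. Two bonds break: C5-C4 and C2-O8. No pair of atoms that is apart in the reactant becomes bonded. C4 ends up with two oxygen atoms, its carbonyl oxygen and O8, and O8-C4 rises to a double bond. In the diene, C5-C1 rises to a double bond, C3-C2 rises to a double bond, and C1-C3 drops to a single bond. C5 and C2 are the two ends of the diene; C1 and C3 are its two inner carbons, each with its group.

Both levels are run on one set of geometries, from B3LYP-D3(BJ)/def2-SVP; all energies are electronic energies in the gas phase; each reaction energy is taken between the separate, relaxed molecules of the two sides. This step's reaction energy reads 2.0 kcal/mol at B3LYP/def2-SVP and 6.0 kcal/mol at B3LYP-D3(BJ)/def2-SVP: the reaction energy shifts by +4.0 kcal/mol. In this class, with 492 steps counted, the median shift is +4.3 kcal/mol, with eight of ten between +3.6 kcal/mol and +5.9 kcal/mol; among those counted, this step lies inside that span. Given a further step of the class, the estimate of the reaction energy at B3LYP-D3(BJ)/def2-SVP is the value at B3LYP/def2-SVP plus 4.3 kcal/mol, give or take 1.6 kcal/mol, as far as that span reaches from the median; the margin tells how well the one level can stand in for the other in this class, not how accurate either is. Applied to this step, the rule turns 2.0 kcal/mol into 6.3 kcal/mol (plus 4.3 kcal/mol); at B3LYP-D3(BJ)/def2-SVP the calculation gives 6.0 kcal/mol; 0.3 kcal/mol apart, inside the margin.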